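`[CH:6]#[N+:1][CH2-:2].COC(OC)[C:8]#[CH:9]>>COC(OC)[C:8]1=[CH:9][CH:6]=[N:1][CH2:2]1`

`[CH:6]#[N+:1][CH2-:2].c1cc([C:8]#[CH:9])ccn1>>c1cc([C:8]2=[CH:9][CH:6]=[N:1][CH2:2]2)ccn1`

Taken from left to right as drawn, the one reaction is a 1,3-dipolar cycloaddition of a nitrile ylide to an alkyne and so is the other.

The single change between the two reactions is the group on C8: a dimethoxymethyl group in the dimethoxymethyl member, a 4-pyridyl group in the 4-pyridyl member. The left-hand side of each reaction holds two separate molecules, a nitrile ylide and a terminal alkyne. In the ylide, N1 carries the formal positive charge and stands between C6, a terminal carbon joined to it by a triple bond, and C2, a methylene carbon with the formal negative charge. In the alkyne, C8 and C9 share the triple bond, and C9 bears a hydrogen. The right-hand side of each reaction is one uncharged molecule with a five-membered ring of C2, N1, C6, C9 and C8. Two new bonds close this ring: C6-C9 and C2-C8. No bond is gone entirely: the triple bond between C8 and C9 stands as a double bond on the right-hand side, and so does the carbon-nitrogen triple bond of the ylide. The varied group sits directly on C8, an atom whose bonds change, on both sides: on an alkyne carbon on the left-hand side, and on the ring carbon joined to C2 and C9 on the right-hand side.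

The four numbers rest on the structures optimised in the gas phase; neither the kind of energy nor the level changes: each number is an electronic reaction energy at B3LYP-D3(BJ)/def2-SVP; a difference of 1.0 kcal/mol or less is too close to call; above that, the lower reaction energy is the more negative or less positive one; a reaction energy is, for both members, the difference between the separate, relaxed molecules of the two sides, left-hand side subtracted from right-hand side. For the reaction energy in the gas phase the calculation returns -96.6 kcal/mol for the dimethoxymethyl member and -93.9 kcal/mol for the 4-pyridyl member; the two differ by 2.7 kcal/mol, with the dimethoxymethyl member the lower. In a conductor-like polarizable continuum model of acetonitrile the dimethoxymethyl member shows a reaction energy of -94.8 kcal/mol, the 4-pyridyl member one of -93.7 kcal/mol; the dimethoxymethyl member's reaction energy is the lower of the two, by 1.1 kcal/mol. The difference, the 4-pyridyl member's reaction energy less the dimethoxymethyl member's, is what a formal exchange would cost or give: the 4-pyridyl member's reaction forwards together with the dimethoxymethyl member's backwards. As the medium changes, the dimethoxymethyl member's reaction energy shifts by +1.8 kcal/mol, the 4-pyridyl member's by +0.2 kcal/mol; the difference was +2.7 kcal/mol and becomes +1.1 kcal/mol: a change of 1.6 kcal/mol. For this class the count runs over 175 pairs, which draw on 187 reactions: a pair's difference changes by a median of 0.3 kcal/mol, against 1.0 kcal/mol for a reaction energy alone, both as sizes; in eight pairs out of ten the change is 0.6 kcal/mol or less; ranking is possible in the gas phase for 99 pairs: in the conductor-like model of acetonitrile the ranking comes out the same in 87, opposite in none, too close to call in 12; this pair was itself counted. If a further pair from the class is to be judged, take the difference in the conductor-like model of acetonitrile to be its value in the gas phase: within 0.6 kcal/mol of that value eight times out of ten; in 87 of the 99 ranked pairs the lower member stays the same; single reaction energies are shifted at least twice as much, 1.0 kcal/mol against 0.3 kcal/mol in the median; agreement between the two settings is counted; the accuracy of the continuum model is a separate matter. In this pair the difference changes by 1.6 kcal/mol, outside the rule's 0.6 kcal/mol; and the dimethoxymethyl member keeps the lower reaction energy from the gas phase to the conductor-like model of acetonitrile.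

How often such an estimate holds was counted on some computed cases of the class; for further cases it may hold less often.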